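We write the step on the board: `C[C@@H](O)C[N@H+:1](Cc1c(OCc2ccccc2Cl)ccc2ccccc12)[C@:8](C)(Oc1ccccc1)[O-:3].c1[nH:7][c:5](ccc1)=[O:6]>>C(Oc1ccc2ccccc2c1C[N:1](C[C@@H](C)O)[C@@:8](C)([OH:3])Oc1ccccc1)c1ccccc1Cl.[OH:6][c:5]1[n:7]cccc1`.

The forecaster thought at once of the pyridone as a carrier of protons that works on the substrate with both of its ends. It reasoned that N7 would give H7 to O3, while O6 would take H1 from N1.

Let us read the labels for ourselves. In the substrate N1 carries H1 and a positive charge, and O3 carries a negative charge. Both of these atoms sit on C8, which also bears a methyl group and a phenoxy group. In the pyridone, N7 carries H7 and C5 bears O6. Two bonds form, O3-H7 and H1-O6, and two break, N1-H1 and N7-H7. In the products the former H7 sits on O3 and the former H1 sits on O6.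

What should such a step cost? The forecaster argued that separated charges in the gas phase would be very unfavourable, so that neutralising them should be strongly downhill. It judged O3 a very strong base and the ammonium centre at N1 a strong acid. The forecaster reasoned that the reactants should lie in a shallow well and that the barrier should be small. Some cost should remain for aligning the partners around N1. Loss of zero-point energy in the two stretching bonds should then lower the barrier further.

And the shape of the transition state? The forecaster reasoned that O3 would pull H7 first, because the charge-dense oxygen should be the stronger partner. That pull should make O6 basic enough to strip H1 from N1. O3-H7 should be almost a normal hydroxyl bond at the transition state, only slightly stretched. H1 should sit near N1 or between the two heavy atoms, with H1-O6 long.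

Now we turn to the calculation.

The change drawn is a proton relay via 2-pyridone which converts a zwitterionic tetrahedral adduct into the neutral form.

Behind structures and energies stands OrbMol v2 (a neural network potential). For the energies, the measure is gas-phase free energy (low modes treated after Grimme, 298 K, 1 atm), from the starting minimum; at the reactant end the molecules form a single complex.

How high is the climb? The computation shows a 4.0 kcal/mol barrier. The blind forecast of 3.0 kcal/mol for the barrier came out 1.0 kcal/mol too low. Next on the board comes a reaction energy that comes to -0.6 kcal/mol from start to end of the path, with the products still together as one complex. At this level, and measured from complex to complex, the step is less downhill than the forecaster expected. One conformer and arrangement of the partners was followed, and a lower one may exist.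

We turn to the geometry and lay out the two outer pictures. Of the bonds that break, we have N1-H1 at 1.04 Å at the reactant end of the path and N7-H7 at 1.05 Å in the path's first minimum. Of the bonds that form, the optimised structures show O3-H7 measuring 0.98 Å in the path's last minimum and H1-O6 at 0.99 Å in the path's last minimum.

Now for the saddle point itself. Wiberg bond orders stem from GFN2-xTB. Around C8 we read C8-O3 with a bond order of 1.05 at the saddle point and N1-C8 with a bond order of 0.86, and the pyridone shows O6-C5 with a bond order of 1.31. The two bonds that break carry N1-H1 with a bond order of 0.52 and N7-H7 with a bond order of 0.14. N1-H1 at the saddle, 1.22 Å, is shorter than N7-H7, 1.63 Å.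

Turning to O3, the saddle point has O3-H7 with a bond order of 0.72 at the saddle and O3-H7 at 1.02 Å at the transition state. The guess of 1.08 Å for O3-H7 turned out 0.06 Å too long. Over at O6, the same structure has H1-O6 with a bond order of 0.35 and H1-O6 at 1.31 Å at the saddle point. The forecast of 1.40 Å for H1-O6 came out 0.09 Å too long. The potential was trained to match ωB97M-V/def2-TZVPD. The energy of the saddle point was lowered by three tenths of a kcal/mol, a correction fitted to DFT on like steps. The drawing leaves out a hydrogen bond from the former H1 to a hydroxyl oxygen of the substrate, present at the end. The drawing leaves out a hydrogen bond from a hydroxyl hydrogen of the substrate to O3, present at the start.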